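Question: for the exo cycloaddition `Cl[C:8]([CH:4]=[CH2:6])=[CH2:9].O=C1OC(=O)[CH:5]=[CH:1]1>>O=C1OC(=O)[C@H:5]2[CH2:9][C:8](Cl)=[CH:4][CH2:6][C@@H:1]12`, how high is the barrier, how long are the two forming bonds at the transition state, and where along the way does the saddle point lie?

The forecaster could see the drawn structures, the list of bonds that change, the method and the medium. It saw no energy, no length and no bond order of the calculation. To name the molecules, partner A is `[CH2:6]=[CH:4][C:8](=[CH2:9])Cl`, which bears C4, C6, C8 and C9, and partner B is `O=C1[CH:1]=[CH:5]C(=O)O1`, which bears C1 and C5. In the drawn structures the chlorine sits on C8, next to the methylene end C9, while the other methylene end, C6, is joined to C4. In partner B, a ring of five atoms, each of C1 and C5 is joined to a carbonyl group. Two bonds form: C6-C1 closes and C9-C5 closes. C6-C4, C8-C9 and C1-C5 each drop to a single bond, and C4-C8 rises to a double bond. At the saddle point the reacting atoms make a ring of six atoms, in the exo shape.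

The forecaster reasoned that the two carbonyl groups would pull electron density away from C1 and C5 and make them good partners for a diene. It reasoned that a lone pair of the chlorine would push some density toward C9, and that the inductive pull of the chlorine would temper this. To the forecaster the diene would still be a reasonable donor, so the pairing was expected to keep its normal polarity. From that class of pairing the forecaster inferred its value for the barrier in enthalpy. For the geometry, the forecaster argued that the density gathered at C9 should leave C9-C5 the shorter of the two forming bonds, and that C6-C1 should be the longer one. Both distances were expected to stand away from a single-bond length, and both partners were expected to keep much of their original geometry, so the forecaster concluded that the saddle point would be early.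

Now the calculation, beginning with the geometry. The path has a single stage, and the saddle point has a single imaginary frequency of 443i cm-1. The optimised transition structure shows C6-C1 measuring 2.32 Å at the transition state. On this distance, the forecast of 2.28 Å for C6-C1 was 0.04 Å too short, which counts as a hit. The bond on the chlorine-bearing side of partner A appears as C9-C5 measuring 2.22 Å. The forecast of 2.20 Å for C9-C5 was 0.02 Å too short, which counts as a hit. Set side by side, C6-C1 at the transition state, 2.32 Å, is longer than C9-C5, 2.22 Å. For scale, the finished ring has C6-C1 measuring 1.55 Å at the product end of the path and C9-C5 measuring 1.55 Å.

The energy comes next, and a convention is needed: unless something else is named, an energy here is an enthalpy at ωB97M-V/def2-TZVP on geometries from B3LYP-D3(BJ)/def2-SVP in the gas phase, and a barrier is counted from the separated molecules. In electronic energy the climb can be split between the partners: the 18.6 kcal/mol of electronic energy to distort partner A, the 8.7 kcal/mol of electronic energy to distort partner B and the electronic interaction energy of -18.5 kcal/mol between them add up to the barrier of 8.8 kcal/mol in electronic energy above the separated molecules at B3LYP-D3(BJ)/def2-SVP in the gas phase. The quantity that the question asks for is a barrier in enthalpy above the separated molecules at ωB97M-V/def2-TZVP//B3LYP-D3(BJ)/def2-SVP in the gas phase that comes to 16.2 kcal/mol. As to this height, the blind forecast of 17.0 kcal/mol for the barrier in enthalpy above the separated molecules at ωB97M-V/def2-TZVP//B3LYP-D3(BJ)/def2-SVP in the gas phase was 0.8 kcal/mol too high, which counts as a hit. The whole step ends at a reaction energy in enthalpy between the separate, relaxed molecules of the two sides at ωB97M-V/def2-TZVP//B3LYP-D3(BJ)/def2-SVP in the gas phase that comes to -42.4 kcal/mol.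

What remains is the place of the saddle point along the way, which is read from bond orders; by bond order is meant the Wiberg bond order in the IAO basis, by charge the IAO charge, at B3LYP-D3(BJ)/def2-SVP. For the two new bonds, the bond order of C6-C1 at the transition state, 0.31, and that of C9-C5, 0.35, are about the same. Counted as progress, the two forming bonds have made 34% of their change in bond order on average at the transition state. Among the bonds of the old framework, the computed structure has C6-C4 with a bond order of 1.55, C8-C9 with a bond order of 1.48 and C1-C5 with a bond order of 1.44, and the bond in the middle of partner A is found as C4-C8 with a bond order of 1.32. Regarding the position, the blind forecast that the transition state would be early holds: the saddle point is early.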